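In `COC(OC)[C:8]#[N+:4][S-:3].C[C:7]#[C:2]C(F)(F)F>>COC(OC)[c:8]1[n:4][s:3][c:7](C)[c:2]1C(F)(F)F`, C8-C2 and S3-C7 have to be made and C8-N4 and C2-C7 each give up their triple bond: what does this step look like, how far apart do its barriers lie in two kinds of calculation, and what is there to allow for on a next step of its class?

The step drawn here, read from left to right, is a 1,3-dipolar cycloaddition of a nitrile sulfide to an alkyne.

The nitrile sulfide is `COC(OC)[C:8]#[N+:4][S-:3]`. Its three reacting atoms form a chain: C8 is triple-bonded to N4, N4 carries the formal positive charge and is singly bonded to S3, and S3 carries the formal negative charge. Beyond the chain, C8 bears one substituent, a carbon with two methoxy groups and one hydrogen. The alkyne is `C[C:7]#[C:2]C(F)(F)F`. Its triple bond runs between C2 and C7; C2 bears a trifluoromethyl group and C7 a methyl group, so the two alkyne carbons carry different substituents.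

The two ends of the chain, C8 and S3, are the atoms that take up new partners, and N4 in the middle gains none. C8 pairs with C2, the carbon with the trifluoromethyl group, and S3 pairs with C7, the carbon with the methyl group. Two bonds form, C8-C2 and S3-C7, and no bond breaks: the nitrogen-sulfur bond stays in place, and C8-N4 and C2-C7 remain as bonds between the same atoms.

The product is `COC(OC)[c:8]1[n:4][s:3][c:7](C)[c:2]1C(F)(F)F`, an isothiazole, a ring of five atoms closed by the two new bonds, with the formal charges gone and the substituents of C8, C2 and C7 carried on the ring.

Gas phase, electronic energies, barriers from the separated molecules; the geometries come from B3LYP-D3(BJ)/def2-SVP.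

+4.6 kcal/mol: by so much this step's barrier moves from B3LYP-D3(BJ)/def2-SVP, 2.3 kcal/mol, to B3LYP-D3(BJ)/def2-TZVP, 6.9 kcal/mol.

Eight of ten of the 298 steps of its class computed alike show a move between +1.8 kcal/mol and +3.4 kcal/mol, with a median of +2.4 kcal/mol: this step lies over the upper end of that span.

A next step of this class computed alike: its barrier at B3LYP-D3(BJ)/def2-SVP plus the class's median, give or take 1.0 kcal/mol, is what to expect at B3LYP-D3(BJ)/def2-TZVP: it held in eight of ten or more of these steps.

For this step the sum is 4.7 kcal/mol and the barrier at B3LYP-D3(BJ)/def2-TZVP 6.9 kcal/mol: 2.2 kcal/mol apart, outside the allowance.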